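`CC[C@@:1]1(c2ccc(Br)cc2)[CH2:2][C:4](=O)[O:9]1>>CC[C:1](c1ccc(Br)cc1)=[CH2:2].O=[C:4]=[O:9]`

`CC[C@@:1]1(C2CC2)[CH2:2][C:4](=O)[O:9]1>>CC[C:1](C1CC1)=[CH2:2].O=[C:4]=[O:9]`

The pair shown is made of two reactions of a single class: from left to right as drawn, a loss of carbon dioxide from a beta-lactone ([2+2] cycloreversion to an alkene) each time.

The one change between the two structures is the group on C1: a 4-bromophenyl group in the 4-bromophenyl member, a cyclopropyl group in the cyclopropyl member. On the left-hand side of each reaction stands a single molecule, a beta-lactone with a four-membered ring. The ring atoms are C1, C2, C4 and O9, and C4 also carries the carbonyl oxygen. On the right-hand side stand two molecules, an alkene and carbon dioxide. The bond changes are the same in both members. C2-C4 breaks and C1-O9 breaks, so the ring is gone on the right-hand side. C2-C1 rises to a double bond, the double bond of the alkene, with C2 as its methylene end. O9-C4 rises to a double bond in carbon dioxide, which holds C4, O9 and the former carbonyl oxygen. The changed group sits directly on C1, an atom whose bonds change, on both sides of the arrow: on the left C1 is a ring carbon bonded to O9 and C2, and on the right it is an alkene carbon double-bonded to C2.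

For both members the reaction energy is taken between the separate, relaxed molecules of the two sides, right-hand side less left-hand side; neither the kind of energy nor the medium changes: each number is an electronic reaction energy in the gas phase; the four numbers rest on the structures optimised at B3LYP-D3(BJ)/def2-SVP; two reaction energies within 1.0 kcal/mol of each other are too close to call; otherwise the more negative one is named as the lower.

At B3LYP-D3(BJ)/def2-SVP the reaction energy of the 4-bromophenyl member is -7.5 kcal/mol and that of the cyclopropyl member -4.7 kcal/mol; the two differ by 2.8 kcal/mol, with the 4-bromophenyl member the lower.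

The reaction energies at B3LYP-D3(BJ)/def2-TZVP are -13.5 kcal/mol (the 4-bromophenyl member) and -11.0 kcal/mol (the cyclopropyl member): a difference of 2.5 kcal/mol, and the 4-bromophenyl member lies lower.

The cyclopropyl member's reaction energy less the 4-bromophenyl member's equals the energy of an exchange on paper, in which the cyclopropyl member's reaction runs forwards and the 4-bromophenyl member's backwards.

Putting B3LYP-D3(BJ)/def2-TZVP in place of B3LYP-D3(BJ)/def2-SVP shifts the 4-bromophenyl member's reaction energy by -6.0 kcal/mol and the cyclopropyl member's by -6.3 kcal/mol; that takes the difference from +2.8 kcal/mol to +2.5 kcal/mol: a change of 0.3 kcal/mol.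

From 106 reactions of this class 196 pairs were formed and counted: a pair's difference changes by a median of 0.3 kcal/mol, against 5.7 kcal/mol for a reaction energy alone, both as sizes; in eight pairs out of ten the change is 0.6 kcal/mol or less; for the 140 pairs that can be ranked at B3LYP-D3(BJ)/def2-SVP, the ranking at B3LYP-D3(BJ)/def2-TZVP is the same in 133, reversed in none and too close to call in 7; this pair was itself counted.

If a further pair from the class is to be judged, estimate the difference at B3LYP-D3(BJ)/def2-TZVP by the one at B3LYP-D3(BJ)/def2-SVP; eight times out of ten the two lie within 0.6 kcal/mol; the ranking is kept in 133 of 140 ranked pairs; the 0.3 kcal/mol of a difference compares with 5.7 kcal/mol for a reaction energy on its own: at least double; what is measured is the change of level, not the error of either level.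

For this pair the rule is off by 0.3 kcal/mol, a miss within the 0.6 kcal/mol that covers eight pairs in ten; at B3LYP-D3(BJ)/def2-SVP as at B3LYP-D3(BJ)/def2-TZVP, the lower reaction energy belongs to the 4-bromophenyl member.

How often such an estimate holds was counted on some computed cases of the class; for further cases it may hold less often.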